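`C[N:7](N)[CH2:3][CH:1](N)[OH:6]`

The ring of atoms in which the bonds change holds four atoms at the saddle point, C1, O6, C3 and N7, and the step as drawn is `C[N:7](N)[CH2:3][CH:1](N)[OH:6]>>C[N:7](N)[CH:1](N)[CH2:3][OH:6]`. Sorted by what happens to the bonds, this step stands with steps that start from one molecule, from two public data sets, recomputed at one level, in which likewise a carbon-nitrogen bond forms, a carbon-oxygen bond forms, a carbon-nitrogen bond breaks and a carbon-oxygen bond breaks. In the steps of one class the same bonds change and the same ones share an atom; the members have at most 9 non-hydrogen atoms.

Notes on the reactant, `C[N:7](N)[CH2:3][CH:1](N)[OH:6]`: an open-chain molecule with seven non-hydrogen atoms. C1 is a carbon bearing four different substituents: the hydroxyl oxygen O6, an amino group, one hydrogen and the methylene carbon C3. That puts oxygen and nitrogen on the same carbon. C3 carries two hydrogens and bonds to N7. N7 is a tertiary nitrogen: its other two substituents are a methyl group and an amino group, the latter attached through a nitrogen-nitrogen bond. O6 and N7, the two heteroatoms in play, stand on neighbouring carbons, C1 and C3. No multiple bond is drawn anywhere in the reactant or the product, and neither molecule has a formal charge. Four bonds change in the same step: C1-O6 breaks, C3-N7 breaks, C1-N7 forms and C3-O6 forms. New in the product, `C[N:7](N)[CH:1](N)[CH2:3][OH:6]`: C1 bears two nitrogens, N7 and its amino group, and C3 bears the hydroxyl oxygen O6 as a primary alcohol carbon.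

In this class one molecule passes through the saddle point; level, geometries and harmonic frequencies: B3LYP-D3(BJ)/def2-SVP; an ideal gas, 298.15 K, 1 atm; barriers count from the minimum at the reactant end of the path. Three terms lead from the electronic barrier to the free energy of activation: zero-point energy, thermal enthalpy, and minus the temperature times the entropy, each as a change. A correction of -4.2 kcal/mol leads from this step's barrier of 82.1 kcal/mol in electronic energy to 77.9 kcal/mol in free energy. By itself the entropy term is -0.1 kcal/mol: on one molecule's way to the saddle point, translation and nearly all rotation stay as they were. Among 104 steps of this class the correction runs from -5.5 kcal/mol to -2.4 kcal/mol in four cases of five, with -4.1 kcal/mol as its median; the step told here lies inside that range. Taking 4.1 kcal/mol off the electronic barrier of each of these steps gave the one in free energy to within 1.7 kcal/mol in at least four cases in five: the margin to keep. The rule's answer for this step is 78.0 kcal/mol, the calculated barrier 77.9 kcal/mol; they part by 0.1 kcal/mol: inside the margin.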